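`CC(=O)[N-:7][N+:8](C)=[CH2:5].C[C:4]#[C:3]C(F)(F)F`

Before any figure is trusted, ask what has to happen. C5-C4 forms and N7-C3 forms in the same step, joining `CC(=O)[N-:7][N+:8](C)=[CH2:5]` to `C[C:4]#[C:3]C(F)(F)F`. C5-N8, drawn double in the reactant, drops to a single bond, and the triple bond C4-C3 is drawn double in `CC(=O)[N:7]1[N:8](C)[CH2:5][C:4](C)=[C:3]1C(F)(F)F`. The product as drawn holds a five-membered ring, with the acetyl group on N7 and the trifluoromethyl group on C3.

How high is the saddle point, and in which kind of energy, counted from where? A convention has to be fixed at the outset: barriers are counted from the complex of the two partners; unless something else is named they are given in electronic energy, in the gas phase, at ωB97M-V/def2-TZVP//B3LYP-D3(BJ)/def2-SVP. On those terms the calculation finds a 12.5 kcal/mol barrier in electronic energy above the complex of the two partners at ωB97M-V/def2-TZVP//B3LYP-D3(BJ)/def2-SVP in the gas phase.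

What has to be known next is the vibrational part. Zero-point energy is the vibrational energy that a molecule keeps even in its ground vibrational state. With it included, the climb comes out as a 13.2 kcal/mol barrier in electronic energy with zero-point energy above the complex of the two partners at ωB97M-V/def2-TZVP//B3LYP-D3(BJ)/def2-SVP in the gas phase. What does the thermal correction do? The computed answer is a 12.1 kcal/mol barrier in enthalpy above the complex of the two partners at ωB97M-V/def2-TZVP//B3LYP-D3(BJ)/def2-SVP in the gas phase. And the free energy? Here the saddle point stands at a 16.4 kcal/mol barrier in free energy (harmonic, 1 atm) above the complex of the two partners at ωB97M-V/def2-TZVP//B3LYP-D3(BJ)/def2-SVP in the gas phase. As a shift, going from electronic energy to free energy (harmonic, 1 atm) at B3LYP-D3(BJ)/def2-SVP in the gas phase raises the barrier, counted from the complex of the two partners, by 3.9 kcal/mol. Does the treatment of the low modes matter? With that treatment in place one obtains a 14.9 kcal/mol barrier in free energy (low modes after Grimme, 1 atm) above the complex of the two partners at ωB97M-V/def2-TZVP//B3LYP-D3(BJ)/def2-SVP in the gas phase.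

How far does the figure depend on the level of theory, with the geometries held fixed? Side by side, keeping the structures of the saddle point and of the minima on both sides as B3LYP-D3(BJ)/def2-SVP gave them, the barrier in electronic energy above the complex of the two partners in the gas phase is 9.5 kcal/mol at B3LYP-D3(BJ)/def2-SVP, 9.7 kcal/mol at PBE0-D3(BJ)/def2-TZVP, 12.5 kcal/mol at ωB97X-D/6-311+G(d,p) and 12.5 kcal/mol at ωB97M-V/def2-TZVP. Against the geometry's own level, in electronic energy in the gas phase, the change from B3LYP-D3(BJ)/def2-SVP to PBE0-D3(BJ)/def2-TZVP//B3LYP-D3(BJ)/def2-SVP moves the barrier, counted from the complex of the two partners, by 0.2 kcal/mol, which counts as about the same. For the other functional, in electronic energy in the gas phase, the change from B3LYP-D3(BJ)/def2-SVP to ωB97X-D/6-311+G(d,p)//B3LYP-D3(BJ)/def2-SVP raises the barrier, counted from the complex of the two partners, by 3.1 kcal/mol.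

One question is left: what does the standard state do to the harmonic free energy? At the other standard state the calculation yields a 16.4 kcal/mol barrier in free energy (harmonic, 1 M) above the complex of the two partners at ωB97M-V/def2-TZVP//B3LYP-D3(BJ)/def2-SVP in the gas phase.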